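Exam question: what happens in the step `c1cccc2C(C=C[C@@]3(c21)Oc1c2c(O3)c[c:7]c(OC[CH:8]=[CH2:2])c2ccc1)=O>>[C@]12(Oc3c[c:7]4[C@H:8]([CH2:2])COc4c4cccc(c43)O2)C=CC(=O)c2ccccc12`, how long are its changing bonds at the saddle point, and how high is its barrier?

C7 is a ring carbon that carries the unpaired electron and no hydrogen. One ring neighbour of C7 bears the ether oxygen, and that oxygen holds the allyl group: a methylene, then C8, then the terminal methylene C2. The other ring neighbour of C7 bears a hydrogen. C8 carries one hydrogen and is double-bonded to C2. The bond C8-C7 forms, and C2-C8 drops to a single bond. The step is a closure of a five-membered ring by an aryl radical on an allyl group.

The forecaster reasoned that the radical at C7 was very reactive and that the step should be strongly exothermic. Rotation of the allyl chain toward the radical orbital was thought to be the main cost. The forecaster expected an early transition state with the alkene barely distorted.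

How long are the two bonds at the saddle point? The calculation yields C8-C7 measuring 2.33 Å at the transition state and a C2-C8 distance of 1.34 Å in the transition structure. The forecast of 2.30 Å for C8-C7 turned out 0.03 Å too short. For scale, the optimised structures show a C2-C8 separation of 1.32 Å at the path's start, a C2-C8 distance of 1.48 Å at the path's product end and a C8-C7 distance of 1.52 Å at the product end of the path.

Now the energy: how high is the barrier? Barriers start from the reactant-side minimum, as gas-phase electronic energy. A neural network potential named OrbMol v2 supplied both energies and geometries. This step has a barrier of 2.3 kcal/mol. The blind guess of 5.5 kcal/mol for the barrier lay 3.2 kcal/mol too high. The overall balance is a reaction energy that comes to -33.2 kcal/mol from start to end of the path. A single initial conformer stands behind the barrier. The potential was fitted to ωB97M-V/def2-TZVPD.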